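Which groups sit on or next to the reacting atoms in `C=CC[N:6]=[N+:7]=[N-:5].NC(=O)[CH:3]=[CH2:4]>>C=CC[N:6]1[N:7]=[N:5][C@@H:3](C(N)=O)[CH2:4]1`?

The step drawn here, read from left to right, is a 1,3-dipolar cycloaddition of an azide to an alkene.

On the left stand two molecules. Allyl azide, `C=CC[N:6]=[N+:7]=[N-:5]`, has a chain of three nitrogens in the order N6, N7, N5. N6 carries the allyl group through its methylene carbon, N7 bears the formal positive charge, and N5, at the free end of the chain, bears the formal negative charge. Acrylamide, `[CH2:4]=[CH:3]C(N)=O`, has its reacting double bond between C4 and C3. C4 is a methylene end with two hydrogens. C3 has one hydrogen and the carboxamide group, attached through the carbonyl carbon.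

What stands on the right? One molecule, `C=CC[N:6]1[CH2:4][C@H:3](C(N)=O)[N:5]=[N:7]1`, a triazoline whose ring of five atoms runs N6, N7, N5, C3, C4. This drawing has no formal charges. C3 is a stereocentre, drawn as one configuration.

Which bonds are new? Two bonds form. N6-C4 joins the allyl-bearing nitrogen to the methylene end, and N5-C3 joins the free end of the nitrogen chain to the carbon with the carboxamide group.

What is lost from the left side? N6-N7 drops to a single bond, and C4-C3 drops to a single bond.

All energies are electronic energies in the gas phase; both levels are run on one set of geometries, from B3LYP-D3(BJ)/def2-SVP; each reaction energy is taken between the separate, relaxed molecules of the two sides. From B3LYP-D3(BJ)/def2-SVP to B3LYP-D3(BJ)/def2-TZVP this step's reaction energy goes from -32.2 kcal/mol to -24.1 kcal/mol; that is a shift of +8.1 kcal/mol. Within the class, over 636 counted steps, the median shift is +6.8 kcal/mol, with eight of ten between +6.1 kcal/mol and +8.1 kcal/mol; among those counted, this step lies at the upper end of that span. For a further step of this class, add 6.8 kcal/mol to its reaction energy at B3LYP-D3(BJ)/def2-SVP to estimate the one at B3LYP-D3(BJ)/def2-TZVP, give or take 1.3 kcal/mol, that span's farthest reach from its median; it is the shift's spread that the margin measures: how near either level comes to the true value is another matter. For this step the rule yields -32.2 kcal/mol plus 6.8 kcal/mol, that is -25.4 kcal/mol; the calculation at B3LYP-D3(BJ)/def2-TZVP has -24.1 kcal/mol; the difference, 1.3 kcal/mol, is inside the margin.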